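`CO[C:6]1=[C:1](OC)[C@@H:9](OC(C)(C)C)[C:7]1=O`

What has to be made and broken among C7-C9, C7-C6, C1-C9 and C6-C1 in `CO[C:6]1=[C:1](OC)[C@@H:9](OC(C)(C)C)[C:7]1=O>>CO[C:6](/[C:1](OC)=[CH:9]\OC(C)(C)C)=[C:7]=O`?

The step drawn here, read from left to right, is an electrocyclic ring opening of a cyclobutenone to a vinylketene.

Start with C7-C9, the one bond that breaks. No bond forms between atoms that were apart in the reactant, and the other three changes are changes of order between atoms that stay bonded. C7-C6 rises to a double bond, C1-C9 rises to a double bond, and C6-C1 drops to a single bond.

Now put those labels on the reactant, `CO[C:6]1=[C:1](OC)[C@@H:9](OC(C)(C)C)[C:7]1=O`. Its four-membered ring runs from C6 to C1 to C9 to C7 and back to C6. C6 and C1 are the two ends of the ring's carbon-carbon double bond, and each of them carries a methoxy group. C7 is the ring's ketone carbon, doubly bonded to its oxygen and singly bonded to C6 and C9. C9 is the one saturated ring atom and a stereocentre: it bears a hydrogen and a tert-butoxy group, attached through oxygen.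

The product, `CO[C:6](/[C:1](OC)=[CH:9]\OC(C)(C)C)=[C:7]=O`, is open-chain, with the four carbons linked in the order C9, C1, C6, C7. C7 now bears only C6 and its oxygen, as the central carbon of a ketene, and C9 is an alkene carbon that bears its hydrogen and tert-butoxy group. The methoxy groups remain on C6 and C1, and none of the bonds to oxygen stands among the changes.

Electronic energies in the gas phase, barriers from the reactant at its lowest located minimum; both levels on geometries from B3LYP-D3(BJ)/def2-SVP.

This step's barrier is 37.9 kcal/mol at M06-2X/def2-TZVP and 38.6 kcal/mol at ωB97M-V/def2-TZVP: it moves by +0.7 kcal/mol.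

That move has a median of +0.8 kcal/mol in its class (578 steps computed alike) and runs from +0.4 kcal/mol to +1.2 kcal/mol in eight of ten: this step lies inside that span.

For a next step of this class computed alike: add the class's median to the barrier at M06-2X/def2-TZVP and allow for 0.4 kcal/mol: so near the sum came to the barrier at ωB97M-V/def2-TZVP in eight of ten or more of these steps.

For this step too the sum came within the allowance: 38.7 kcal/mol, 0.1 kcal/mol from its barrier at ωB97M-V/def2-TZVP.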